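The carbamoyl member is `C/[CH:4]=[CH:3]/[CH2:6][CH2:5]/[CH:2]=[CH:8]/C(N)=O>>C[C@@H:4]([CH:3]=[CH2:6])[C@@H:8](C(N)=O)[CH:2]=[CH2:5]`, and the acetamido member is `CC(=O)N/[CH:8]=[CH:2]/[CH2:5][CH2:6]/[CH:3]=[CH:4]/C>>CC(=O)N[C@@H:8]([C@H:4](C)[CH:3]=[CH2:6])[CH:2]=[CH2:5]`.

The two reactions shown share their class: either one, taken from left to right as drawn, is a Cope rearrangement.

Both members share one labelled carbon framework, and the bond changes between their two sides are identical. On the left-hand side of each stands a single open-chain molecule with double bonds at C4-C3 and C2-C8, and the methylene carbons C6 and C5 link these two units through the C6-C5 bond. On the right-hand side stands a single branched molecule. It has a bond that the left-hand side lacks, the new C4-C8 bond, and C6-C5 is lost. C4-C3 drops to a single bond, as does C2-C8, while C3-C6 rises to a double bond, as does C5-C2. C3 and C6 thus form a terminal alkene unit on C4, and C2 and C5 form one on C8. The one group that is changed stands on C8 on both sides of each reaction, directly on an atom whose bonds change. In the carbamoyl member it is a carbamoyl group, joined to C8 through its carbonyl carbon. In the acetamido member it is an acetamido group, joined to C8 through its nitrogen.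

Both reaction energies are defined alike: the difference between the reactant and the product, each at its lowest located minimum, with the left-hand side subtracted; what is compared throughout is the electronic reaction energy at B3LYP-D3(BJ)/def2-SVP; two reaction energies within 1.0 kcal/mol of each other are too close to call; otherwise the more negative one is named as the lower; the four numbers rest on the structures optimised in the gas phase.

In the gas phase, 4.8 kcal/mol is computed as the reaction energy of the carbamoyl member, 6.0 kcal/mol as that of the acetamido member: a difference of 1.2 kcal/mol, and the carbamoyl member lies lower.

In a conductor-like polarizable continuum model of acetonitrile the carbamoyl member shows a reaction energy of 6.6 kcal/mol, the acetamido member one of 6.1 kcal/mol; neither is named as the lower, since 0.5 kcal/mol is too close to call.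

Run the acetamido member's reaction forwards and the carbamoyl member's backwards, on paper: the energy of that exchange is the acetamido member's reaction energy less the carbamoyl member's.

Between the gas phase and the conductor-like model of acetonitrile the shifts in reaction energy are +1.8 kcal/mol for the carbamoyl member, +0.1 kcal/mol for the acetamido member: the difference goes from +1.2 kcal/mol to -0.5 kcal/mol, a change of 1.7 kcal/mol.

The count for this class covers 218 pairs built from 172 reactions: this change of medium shifts a reaction energy by 0.3 kcal/mol and the difference within a pair by 0.3 kcal/mol, median sizes; in eight pairs out of ten the difference changes by at most 0.7 kcal/mol; a lower member is named in the gas phase in 157 pairs; in the conductor-like model of acetonitrile that member stays lower in 147, gives way in none, and the call is too close in 10; this pair was itself counted.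

Looking ahead to the next pair of this class, the difference in the gas phase serves as the estimate in the conductor-like model of acetonitrile, to within 0.7 kcal/mol eight times out of ten; the ranking is kept in 147 of 157 ranked pairs; here the difference is no steadier than a single reaction energy, whose median shift is 0.3 kcal/mol against 0.3 kcal/mol; agreement between the two settings is counted; the accuracy of the continuum model is a separate matter.

This pair's own difference changes by 1.7 kcal/mol between the two settings, outside the rule's 0.7 kcal/mol; the carbamoyl member lies lower in the gas phase, while in the conductor-like model of acetonitrile no lower member can be named.

How often such an estimate holds was counted on some computed cases of the class; for further cases it may hold less often.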